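What does it cost to join two carbons in this step, and how far apart do they stand at the transition state? The step as drawn is `c1(-c2ccccc2)cc(CNC(=O)c2ccc(-n3[nH][c:2]c(N(C[CH:5]=[CH2:9])C(C)=O)c3=O)cc2)ccc1>>c1c(CNC(c2ccc(cc2)-n2c(=O)c3[c:2]([C@@H:5]([CH2:9])CN3C(=O)C)[nH]2)=O)cc(-c2ccccc2)cc1`.

This is a five-membered ring closure by an aryl radical on an allyl group.

In the reactant, C2 is a ring carbon that bears no hydrogen and is drawn as the radical centre. It is bonded to the ring nitrogen carrying hydrogen and to the ring carbon carrying the amide nitrogen. That amide nitrogen holds an acetyl group and the allyl group. In the allyl group, C5 is the inner alkene carbon, joined to the methylene on the amide nitrogen, and C9 is the terminal one. The tether runs from C2 through these atoms to C5, so a bond between C2 and C5 closes a ring. C5-C2 forms and C9-C5 drops to a single bond; as drawn, no bond breaks. In the product, C5 bears C9 as a methylene radical centre. The other ring nitrogen carries a phenyl ring with an amide chain, some distance from the reacting carbons.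

How close do C2 and C5 stand at the saddle point, and how far has the alkene bond stretched there? The computed reactant has C9-C5 at 1.33 Å in the path's first minimum. The forming bond and the alkene bond appear in the computed geometry as a C5-C2 distance of 2.25 Å in the transition state and a C9-C5 distance of 1.35 Å in the transition state. For comparison, the closed ring has C5-C2 of length 1.50 Å at the path's end, beside a C9-C5 distance of 1.48 Å at the product end.

The geometries and energies were taken from OrbMol v2, a neural network potential. Gas-phase electronic energy is meant, measured from the reactant-side minimum.

How high is the barrier, and where does the step end? The computation shows a 3.9 kcal/mol barrier. The balance of the step is a -27.4 kcal/mol reaction energy, from start to end of the path. The barrier comes from one starting conformer. The potential approximates ωB97M-V with def2-TZVPD.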